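`CC(=O)/[CH:3]=[N+:2](/C)[CH2-:9].C[C:6](C=O)=[CH2:8]`

Two bonds have to be made in this step, C3-C8 and C9-C6, and you can read both off the reaction as drawn: `CC(=O)/[CH:3]=[N+:2](/C)[CH2-:9].C[C:6](C=O)=[CH2:8]>>CC(=O)[C@@H:3]1[N:2](C)[CH2:9][C@@:6](C)(C=O)[CH2:8]1`. As drawn, from left to right, this step is a 1,3-dipolar cycloaddition of an azomethine ylide to an alkene.

Let us go through the structures atom by atom before we touch a single number. Start with the ylide, `[CH2-:9]/[N+:2](C)=[CH:3]\C(C)=O`. Its three-atom chain runs C3, N2, C9. You see N2 with the formal plus charge and a methyl group, C9 as a methylene end with the formal minus charge, and C3 as a carbon with one hydrogen and an acetyl group. Now take the alkene, `[CH2:8]=[C:6](C)C=O`. C8 is its methylene end, and C6 carries a methyl group and a formyl group. Trace the new bonds on the drawing and you see each end of the chain reach one alkene carbon: C3 goes to C8, and C9 goes to C6. C8-C6, drawn as a double bond in the alkene, drops to a single bond, and so does C3-N2, drawn as a double bond in the ylide.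

Now the other side of the arrow, `CC(=O)[C@H:3]1[CH2:8][C@:6](C)(C=O)[CH2:9][N:2]1C`. You count a five-membered ring with one nitrogen in it. The acetyl group stays on C3, the formyl group and the methyl group stay on C6, and N2 keeps its methyl group. The drawn product carries no formal charges. The path you are about to walk goes through the endo transition state, with the formyl group as the reference group.

A word on the numbers: what follows is electronic energy at B3LYP-D3(BJ)/def2-SVP in the gas phase, with each barrier counted from the complex of the two partners, wherever nothing else is named. Likewise, bond orders are Wiberg bond orders in the IAO basis.

Keep your eyes on C3-C8 and C9-C6 now: once 3% of the stretch of the path in which the bonds change lies behind, the electronic energy at B3LYP-D3(BJ)/def2-SVP in the gas phase has come to 1.5 kcal/mol above the complex of the two partners; C3-C8 measures 2.63 Å (bond order 0.12), C9-C6 measures 2.80 Å (0.07).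

Where does the transition state lie? The transition state is reached at 35% of the stretch of the path in which the bonds change.

How high is the barrier? Here you have a barrier of 4.2 kcal/mol above the complex of the two partners, in electronic energy at B3LYP-D3(BJ)/def2-SVP in the gas phase. Right beside it stands a barrier of 5.2 kcal/mol above the complex of the two partners, in electronic energy at ωB97M-V/def2-TZVP//B3LYP-D3(BJ)/def2-SVP in the gas phase.

Is this transition state early or late? Early or late is judged here by the bond orders: on average the two forming bonds have come 28% of their way at the transition state (early under 40%, late over 60%), which makes it early; the place on the way, in per cent of the stretch, is a second measure. Along the path the bonds change in one stage.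

And further along the path, what do C3-C8 and C9-C6 look like? Once 74% of the stretch of the path in which the bonds change lies behind, the electronic energy at B3LYP-D3(BJ)/def2-SVP in the gas phase has come to 11.4 kcal/mol below the complex of the two partners; C3-C8 measures 1.66 Å (bond order 0.88), C9-C6 measures 2.10 Å (0.57).

The point at 74% of that stretch is not the path's end: its energy stands 21.3 kcal/mol above the minimum at the product end of the path. The calculation gives a reaction energy that comes to -32.7 kcal/mol between the minima at the two ends of the path, in electronic energy at B3LYP-D3(BJ)/def2-SVP in the gas phase. For steps of this kind the more reliable ωB97M-V/def2-TZVP puts the reaction energy about 9 kcal/mol lower than B3LYP-D3(BJ)/def2-SVP does, which would make it about -42 kcal/mol for this step.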